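Question: which bonds change in this step, and what does its barrier say for a further step of the same class? The reaction as drawn is `C=C[C:9]#[N+:3][O-:2].C[C@@H](Br)[CH:1]=[O:4]>>C=C[C:9]1=[N:3][O:2][C@H:1]([C@@H](C)Br)[O:4]1`. As drawn, from left to right, this step is a 1,3-dipolar cycloaddition of a nitrile oxide to a carbonyl group.

The nitrile oxide `C=C[C:9]#[N+:3][O-:2]` carries a vinyl group on C9. That carbon is triply bonded to N3, which bears a formal positive charge and is joined to O2, which bears a formal negative charge. The aldehyde `C[C@@H](Br)[CH:1]=[O:4]` has a carbonyl carbon, C1, that holds one hydrogen and is double bonded to O4. C1 is also bonded to a stereocentre that carries bromine, a methyl group and a hydrogen. Two bonds form, C9-O4 and O2-C1. C9-N3 drops to a double bond, and O4-C1 drops to a single bond. The product `C=C[C:9]1=[N:3][O:2][C@H:1]([C@@H](C)Br)[O:4]1` holds a new ring of five atoms, made up of C9, N3, O2, C1 and O4, and its drawing shows no formal charges. C9 now bears the vinyl group, a double bond to N3 and a single bond to O4. C1 is a new stereocentre bearing hydrogen, O2, O4 and the bromine-carrying side chain.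

B3LYP-D3(BJ)/def2-SVP for energies, geometries and harmonic frequencies alike, ideal gases at 298.15 K and 1 atm each; in this class two molecules meet at the saddle point, and barriers count from the separated molecules. From electronic to Gibbs free energy a barrier adds three changes: zero-point energy, thermal enthalpy, and entropy times minus the temperature. This step's barrier goes from 7.5 kcal/mol in electronic energy to 21.2 kcal/mol in free energy: by +13.7 kcal/mol. Taken alone the entropy term amounts to +13.3 kcal/mol; joining two freely moving molecules into one unit at the saddle point trades translation and rotation for vibration. 69 steps counted for the class: a median correction of +13.7 kcal/mol, four in five between +12.7 kcal/mol and +14.7 kcal/mol; this step's correction lies inside that range. To estimate a further step of this class, add 13.7 kcal/mol to its electronic barrier and expect to be within 1.0 kcal/mol, as for at least four in five counted steps. For this step the sum is 21.2 kcal/mol, the computed barrier 21.2 kcal/mol: a gap of 0.0 kcal/mol, inside the margin.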